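`C[Si](C)(C)[N:8]=[N+:2]=[N-:4].c1cc(C[C:5]#[CH:9])co1`

What does exchanging the trimethylsilyl group on N8 of an azide for a cyanomethyl group do to the barrier of its cycloaddition to a terminal alkyne, and what does it do to the transition state?

The trimethylsilyl member is drawn as `C[Si](C)(C)[N:8]=[N+:2]=[N-:4].c1cc(C[C:5]#[CH:9])co1>>C[Si](C)(C)[n:8]1[n:2][n:4][cH:9][c:5]1Cc1ccoc1`, and the cyanomethyl member as `N#CC[N:8]=[N+:2]=[N-:4].c1cc(C[C:5]#[CH:9])co1>>N#CC[n:8]1[n:2][n:4][cH:9][c:5]1Cc1ccoc1`. The alkyne `[CH:9]#[C:5]Cc1ccoc1` is the same in both. C5 is its internal alkyne carbon and carries the methylene link to the furan ring, while C9 is the terminal carbon and carries a hydrogen. The varied group sits on N8, an atom that forms a new bond, N8-C5. In one member silicon is attached directly to N8, and in the other a methylene carbon stands between N8 and the cyano group. The new bond N4-C9 forms at the far nitrogen of the azide, and a ring of five atoms closes.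

From the structures, the forecaster reasoned that the cyano group would pull electron density from the azide and pull down its empty orbital. A more electron-poor azide should meet this alkyne across a smaller orbital gap. The trimethylsilyl group was thought to push density toward nitrogen and to leave its azide less well matched to a neutral alkyne. It expected the size of the trimethylsilyl group beside C5 to act in the same direction. The forecaster expected the cyanomethyl member to have the lower barrier, and it guessed a size for the gap between the two.

Energies are given in electronic energy at ωB97M-V/def2-TZVP//B3LYP-D3(BJ)/def2-SVP in the gas phase and a barrier is counted from the separated molecules, unless something else is named. The blind forecast that the cyanomethyl member would have the lower barrier holds: the barrier in electronic energy above the separated molecules at ωB97M-V/def2-TZVP//B3LYP-D3(BJ)/def2-SVP in the gas phase for the trimethylsilyl member, 19.8 kcal/mol, is higher than that for the cyanomethyl member, 16.5 kcal/mol. On the size of the gap, the blind forecast of 2.5 kcal/mol for the gap by which the cyanomethyl member would lie below the other, both barriers taken in electronic energy above the separated molecules at ωB97M-V/def2-TZVP//B3LYP-D3(BJ)/def2-SVP in the gas phase, came out 0.8 kcal/mol too small, which counts as a hit. For the change of group itself, the barrier in electronic energy above the separated molecules at ωB97M-V/def2-TZVP//B3LYP-D3(BJ)/def2-SVP in the gas phase of the trimethylsilyl member lies 3.3 kcal/mol above that of the cyanomethyl member.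

Next come the transition states, where the reacting atoms form a ring of five atoms. Bond orders are Wiberg bond orders in the IAO basis, at B3LYP-D3(BJ)/def2-SVP. The transition state is early in both members. The varied group sits on N8. The bond to ask about next is N8-C5, then N4-C9. The two members are about the same in the mean share of their change in bond order that the two forming bonds have made, the share of its change in bond order that N8-C5 has made and the share of its change in bond order that N4-C9 has made, all at the transition state. N4-C9 and N8-C5 are about equally far along at the transition state of the trimethylsilyl member. For how evenly the bonds change, the synchronicity at the transition state of the cyanomethyl member, 0.87, is smaller than that at the transition state of the trimethylsilyl member, 0.93.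

The step ends at `C[Si](C)(C)n1nncc1Cc1ccoc1` for the trimethylsilyl member and at `N#CCn1nncc1Cc1ccoc1` for the cyanomethyl member. For the whole step, the reaction energy in electronic energy between the separate, relaxed molecules of the two sides at ωB97M-V/def2-TZVP//B3LYP-D3(BJ)/def2-SVP in the gas phase for the cyanomethyl member, -77.7 kcal/mol, is lower than that for the trimethylsilyl member, -68.5 kcal/mol. For comparison, the barrier in electronic energy above the separated molecules at B3LYP-D3(BJ)/def2-SVP in the gas phase for the cyanomethyl member, 9.7 kcal/mol, is lower than that for the trimethylsilyl member, 13.3 kcal/mol.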